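Take the structures as drawn, and look at what sits on or next to each reacting atom: `CC[N+:2](=[CH2:1])[O-:8].c1coc([C:9]#[N:4])n1>>CC[N:2]1[CH2:1][N:4]=[C:9](c2ncco2)[O:8]1`. The step drawn here, read from left to right, is a 1,3-dipolar cycloaddition of a nitrone to a nitrile.

What do you see at the nitrone? C1 is a methylene end, with two hydrogens and a double bond to N2. N2 carries the ethyl group and the formal positive charge. O8 is bonded to N2 and carries the formal negative charge.

And at the nitrile? C9 and N4 share the triple bond. N4 is the terminal atom and bears no substituent. C9 carries the oxazole ring, attached through the ring carbon that stands between the ring oxygen and the ring nitrogen. That ring has five atoms, and none of its bonds changes in this step.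

Which bonds have to change, then? Two bonds form. C1-N4 is a new bond from the methylene carbon to the nitrile nitrogen, and O8-C9 is a new bond from the nitrone oxygen to the nitrile carbon. C1-N2 drops to a single bond. N4-C9 is a triple bond on the left and a double bond on the right. At the saddle point the reacting atoms form a ring of five atoms.

What is new in the product? It has a five-membered ring of two nitrogens, two carbons and one oxygen, and it bears no formal charge. C1 is now a methylene between N2 and N4, N2 keeps the ethyl group, and C9 bears the oxazole ring and O8.

Electronic energies in the gas phase, barriers from the separated molecules; both levels on geometries from B3LYP-D3(BJ)/def2-SVP. From M06-2X/def2-TZVP to ωB97M-V/def2-TZVP this step's barrier goes from 11.5 kcal/mol to 10.7 kcal/mol: by -0.8 kcal/mol. Among the 49 steps of its class computed alike the median move is -1.3 kcal/mol; between -1.9 kcal/mol and -0.8 kcal/mol lie eight of ten: this step lies at the upper edge of that span. For a next step of this class computed alike: add the class's median to the barrier at M06-2X/def2-TZVP and allow for 0.6 kcal/mol: in eight of ten or more of these steps the sum lay that near the barrier at ωB97M-V/def2-TZVP. For this step the sum is 10.2 kcal/mol and the barrier at ωB97M-V/def2-TZVP 10.7 kcal/mol: 0.5 kcal/mol apart, within the allowance; without the median added the miss is 0.8 kcal/mol; this step is itself among the 49 steps counted.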